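`N#Cc1ccc(/[N:7]=[CH:3]/[CH:4]=[N+:1]=[N-:8])cc1`

On the imine nitrogen N7 of the reactant sits a para-cyanophenyl ring, while C3 and C4 each carry one hydrogen and no other substituent: `N#Cc1ccc(/[N:7]=[CH:3]/[CH:4]=[N+:1]=[N-:8])cc1>>N#Cc1ccc(-[n:7]2[cH:3][cH:4][n:1][n:8]2)cc1`. The step drawn here, read from left to right, is a ring closure of an alpha-diazoimine to a 1,2,3-triazole.

The reactant is an open chain of five heavy atoms, N7, C3, C4, N1 and N8, in that order. One end of the chain is the imine: N7 is double-bonded to C3 and single-bonded to the aryl ring. The cyano group stands para to N7, and neither it nor the aryl ring has a bond that changes as drawn. C3 is linked by a single bond to C4, and C4 is double-bonded to N1. The other end of the chain is the diazo group, in which N1 carries the formal positive charge and the terminal N8 the formal negative charge, with a double bond drawn between the two. Neither N1 nor N8 bears a substituent. The one bond that forms joins the two ends of the chain: N7-N8 is new, and no bond breaks. In a Kekulé drawing of the product, C3-C4 rises to a double bond, and N7-C3 and C4-N1 each drop to a single bond. The product, `N#Cc1ccc(-[n:7]2[cH:3][cH:4][n:1][n:8]2)cc1`, is a neutral five-membered ring of two carbons and three adjacent nitrogens, N1, N8 and N7; N7 now bears the aryl group and two ring bonds, C3 and C4 each keep their hydrogen, and the formal charges of the diazo group are gone.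

On geometries from B3LYP-D3(BJ)/def2-SVP throughout: electronic energies in the gas phase, with barriers from the minimum at the reactant end of the path. 7.7 kcal/mol at B3LYP-D3(BJ)/def2-SVP, 10.0 kcal/mol at ωB97M-V/def2-TZVP: this step's barrier moves by +2.3 kcal/mol between the two. Among the 31 steps of its class computed alike the median move is +2.3 kcal/mol; between +2.1 kcal/mol and +2.3 kcal/mol lie eight of ten: this step lies at the upper edge of that span. In eight of ten or more of these steps the class's median, added to the barrier at B3LYP-D3(BJ)/def2-SVP, gave the barrier at ωB97M-V/def2-TZVP to within 0.2 kcal/mol: on a next step of the class computed alike allow for that much. For this step too the sum came within the allowance: 10.0 kcal/mol, 0.0 kcal/mol from its barrier at ωB97M-V/def2-TZVP; without the median added the miss is 2.3 kcal/mol; this step is one of the 31 steps counted.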